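`C1CC([NH2+:5][BH3-:6])C1.C[C:4](C(F)(F)F)=[O:8]>>C1CC([NH:5][BH2:6])C1.C[C@H:4](C(F)(F)F)[OH:8]`

`Brc1ccc([NH2+:5][BH3-:6])cc1.C[C:4](C(F)(F)F)=[O:8]>>Brc1ccc([NH:5][BH2:6])cc1.C[C@H:4](C(F)(F)F)[OH:8]`

The two reactions shown share their class: either one, taken from left to right as drawn, is a transfer of two hydrogens from an amine borane to a carbonyl group.

Same in both reactions: the ketone on the left-hand side, where C4 carries a methyl group and a trifluoromethyl group and is bonded to O8, and the alcohol that stands in its place on the right-hand side. On the left-hand side of the cyclobutyl member and of the 4-bromophenyl member, an amine borane stands beside that ketone: N5 has a formal positive charge and holds H5, and B6 has a formal negative charge and holds H6. On the right-hand side of each, the alcohol stands beside a neutral molecule with N5 joined to B6, and no formal charges are drawn. Two bonds are new on the right-hand side: H5-O8 and H6-C4. Two are gone: H5-N5 and B6-H6. C4-O8 drops to a single bond, and C4 is drawn as a stereocentre on the right-hand side.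

The one group that changes between the members sits directly on N5, an atom whose bonds change, on both sides of each reaction. The cyclobutyl group is a saturated ring of four carbons, attached through one ring carbon. The 4-bromophenyl group is a benzene ring of six carbons, attached through one ring carbon, with bromine on the ring carbon opposite.

The same structures, those optimised at B3LYP-D3(BJ)/def2-SVP, are used at both levels; a reaction energy is, for both members, the difference between the separate, relaxed molecules of the two sides, left-hand side subtracted from right-hand side; lower means more negative or less positive, and a lower member is named only where the two differ by more than 1.0 kcal/mol; the reaction energies compared are electronic ones, for the gas phase.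

Taken at B3LYP-D3(BJ)/def2-SVP, the reaction energy is -26.4 kcal/mol in the cyclobutyl member's case and -31.9 kcal/mol in the 4-bromophenyl member's: the 4-bromophenyl member is lower in reaction energy by 5.5 kcal/mol.

The cyclobutyl member's reaction energy at ωB97M-V/def2-TZVP amounts to -27.2 kcal/mol, the 4-bromophenyl member's to -31.8 kcal/mol; the two differ by 4.6 kcal/mol, with the 4-bromophenyl member the lower.

On paper, the 4-bromophenyl member's reaction forwards and the cyclobutyl member's backwards add up to an exchange, whose energy is the 4-bromophenyl member's reaction energy less the cyclobutyl member's.

The step from B3LYP-D3(BJ)/def2-SVP to ωB97M-V/def2-TZVP changes the reaction energy of the cyclobutyl member by -0.8 kcal/mol and that of the 4-bromophenyl member by +0.1 kcal/mol; that takes the difference from -5.5 kcal/mol to -4.6 kcal/mol: a change of 0.9 kcal/mol.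

The count for this class covers 271 pairs built from 249 reactions: a reaction energy shifts by 1.7 kcal/mol in the median, a difference by 0.5 kcal/mol (sizes only); eight in ten differences change by 1.3 kcal/mol at most; 198 pairs can be ranked at B3LYP-D3(BJ)/def2-SVP, and at ωB97M-V/def2-TZVP the ranking is unchanged in 183, reversed in none and lost, as too close, in 15; this pair was itself counted.

For a pair of the class that was not counted, estimate the difference at ωB97M-V/def2-TZVP by the one at B3LYP-D3(BJ)/def2-SVP; eight times out of ten the two lie within 1.3 kcal/mol; in 183 of the 198 ranked pairs the lower member stays the same; single reaction energies are shifted at least twice as much, 1.7 kcal/mol against 0.5 kcal/mol in the median; agreement between the two settings is counted; the accuracy of either level is a separate matter.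

This pair's own difference changes by 0.9 kcal/mol between the two settings, within the rule's 1.3 kcal/mol; at B3LYP-D3(BJ)/def2-SVP as at ωB97M-V/def2-TZVP, the lower reaction energy belongs to the 4-bromophenyl member.

How often such an estimate holds was counted on some computed cases of the class; for further cases it may hold less often.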